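`CC(=O)[CH:8]=[N+:9]=[N-:5].C[C:2](C1CC1)=[S:4]`

Study notes on this step. The ring of atoms in which the bonds change has five members at the saddle point: C8, N9, N5, C2 and S4. The step as drawn: `CC(=O)[CH:8]=[N+:9]=[N-:5].C[C:2](C1CC1)=[S:4]>>CC(=O)[C@H:8]1[N:9]=[N:5][C@@:2](C)(C2CC2)[S:4]1`. As drawn, from left to right, this step is a 1,3-dipolar cycloaddition of a diazo compound to a thiocarbonyl group.

The diazo compound is `CC(=O)[CH:8]=[N+:9]=[N-:5]`: a chain of C8, N9 and N5, drawn with a positive charge on N9 and a negative charge on N5. C8 carries one hydrogen and an acetyl group. The thiocarbonyl compound is `C[C:2](C1CC1)=[S:4]`: C2 is double-bonded to S4 and carries a methyl group and a cyclopropyl group.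

Two bonds form: C8-S4, joining the carbon end of the diazo chain to sulfur, and N5-C2, joining the terminal nitrogen to the thiocarbonyl carbon. C8-N9 drops to a single bond, and S4-C2 drops to a single bond.

The product is `CC(=O)[C@H:8]1[N:9]=[N:5][C@@:2](C)(C2CC2)[S:4]1`, and what is new in it is a five-membered ring holding one sulfur and two nitrogens. C8 now bears its hydrogen, the acetyl group, N9 and S4. C2 now bears its methyl group, its cyclopropyl group, N5 and S4. N9 and N5 carry no formal charge, and C8 and C2 are drawn as stereocentres.

The two barriers told here count from the separated molecules; in this class two molecules meet at the saddle point; all at B3LYP-D3(BJ)/def2-SVP, geometries and harmonic frequencies too, as ideal gases at 298.15 K and 1 atm each. Zero-point energy, thermal enthalpy and entropy all change on the way up; the first two changes, and minus the temperature times the third, make the electronic barrier a free energy of activation. +14.7 kcal/mol: that is the correction of this step, whose barrier is 7.3 kcal/mol in electronic energy and 22.0 kcal/mol in free energy. +14.1 kcal/mol is the entropy term by itself: where two molecules moved and turned freely, one unit does so at the saddle point, and the rest has become vibration. 44 steps counted for the class: a median correction of +14.4 kcal/mol, four in five between +13.7 kcal/mol and +14.9 kcal/mol; this step's correction lies inside that range. On a further step of the class add 14.4 kcal/mol to the electronic barrier and keep a margin of 0.7 kcal/mol: that held in at least four of five counted steps. The rule's answer for this step is 21.7 kcal/mol, the calculated barrier 22.0 kcal/mol; they part by 0.3 kcal/mol: inside the margin.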